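How high is the barrier of this step, when one saddle point can be quoted as so many different numbers?

Let us begin with the drawing: `Clc1ccccc1[C@@:9]12[CH:11]=[CH:8][C@@H:2]([CH:1]=[CH:10]1)[CH2:4][CH2:3]2>>Clc1ccccc1-[c:9]1[cH:11][cH:8][cH:2][cH:1][cH:10]1.[CH2:4]=[CH2:3]`. On the left, C9 bears an ortho-chlorophenyl group, and C2 bears a single hydrogen. C9 is joined to C11, C10 and C3. C2 is joined to C8, C1 and C4. C3 and C4 are methylene carbons linked to each other, and the alkenes C11-C8 and C1-C10 connect the two bridgeheads. On the right, C9-C3 and C2-C4 break, C4-C3 rises to a double bond, and C9, C11, C8, C2, C1 and C10 end as a benzene ring carrying the chlorophenyl group.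

The step drawn here, read from left to right, is a retro-Diels-Alder loss of an alkene from a bicyclooctadiene to an arene.

The forecaster reasoned that the new benzene ring would pay for the two lost sigma bonds. The forecaster argued that the gain would be limited because the two alkenes of the reactant would already carry much of the needed unsaturation. It expected a downhill step in electronic energy. The forecaster pictured a saddle point reached only after both bridge bonds had stretched far, with the new ring still incomplete. It reasoned that the aryl group on C9 would ease that stretch a little.

Before any number, a word on the convention: energies are given in electronic energy at ωB97M-V/def2-TZVP//B3LYP-D3(BJ)/def2-SVP in the gas phase, unless something else is named, and a barrier is counted from the reactant at its lowest located minimum. The bare electronic energy comes first, and the calculation gives a 35.8 kcal/mol barrier in electronic energy above the reactant at its lowest located minimum at ωB97M-V/def2-TZVP//B3LYP-D3(BJ)/def2-SVP in the gas phase. Turning to the height of the saddle point: the blind forecast of 38.0 kcal/mol for the barrier in electronic energy above the reactant at its lowest located minimum at ωB97M-V/def2-TZVP//B3LYP-D3(BJ)/def2-SVP in the gas phase lies 2.2 kcal/mol over the calculated value.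

Now we go from one kind of energy to the next. With zero-point energy included, the saddle point has a 33.2 kcal/mol barrier in electronic energy with zero-point energy above the reactant at its lowest located minimum at ωB97M-V/def2-TZVP//B3LYP-D3(BJ)/def2-SVP in the gas phase. The enthalpy of activation is the heat content of the saddle point minus that of the reactant, with the zero-point and thermal motion of the nuclei included. Here the step shows a 33.6 kcal/mol barrier in enthalpy above the reactant at its lowest located minimum at ωB97M-V/def2-TZVP//B3LYP-D3(BJ)/def2-SVP in the gas phase. Free energy comes next, with a 32.3 kcal/mol barrier in free energy (harmonic, 1 atm) above the reactant at its lowest located minimum at ωB97M-V/def2-TZVP//B3LYP-D3(BJ)/def2-SVP in the gas phase. Treating the low modes after Grimme gives a 32.6 kcal/mol barrier in free energy (low modes after Grimme, 1 atm) above the reactant at its lowest located minimum at ωB97M-V/def2-TZVP//B3LYP-D3(BJ)/def2-SVP in the gas phase.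

The final setting is the standard state. The harmonic treatment comes to a 32.3 kcal/mol barrier in free energy (harmonic, 1 M) above the reactant at its lowest located minimum at ωB97M-V/def2-TZVP//B3LYP-D3(BJ)/def2-SVP in the gas phase. The Grimme treatment comes to a 32.6 kcal/mol barrier in free energy (low modes after Grimme, 1 M) above the reactant at its lowest located minimum at ωB97M-V/def2-TZVP//B3LYP-D3(BJ)/def2-SVP in the gas phase.

You may also ask where the count starts. The minimum at the reactant end of the path is a starting point of its own, and from there the calculation has a 35.8 kcal/mol barrier in electronic energy above the minimum at the reactant end of the path at ωB97M-V/def2-TZVP//B3LYP-D3(BJ)/def2-SVP in the gas phase.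

Now to where the step leads. The step has a reaction energy of -4.9 kcal/mol in electronic energy between the minima at the two ends of the path at ωB97M-V/def2-TZVP//B3LYP-D3(BJ)/def2-SVP in the gas phase. The path also shows a reaction energy of -10.6 kcal/mol in electronic energy between the minima at the two ends of the path at B3LYP-D3(BJ)/def2-SVP in the gas phase. The separate molecules give a reaction energy of -1.2 kcal/mol in electronic energy between the separate, relaxed molecules of the two sides at ωB97M-V/def2-TZVP//B3LYP-D3(BJ)/def2-SVP in the gas phase. The blind forecast of -12.0 kcal/mol for the reaction energy in electronic energy between the separate, relaxed molecules of the two sides at ωB97M-V/def2-TZVP//B3LYP-D3(BJ)/def2-SVP in the gas phase lies 10.8 kcal/mol under the calculated value.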